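Which ring of atoms carries the bond changes in `Cl[C:7]([CH:9]=[CH2:8])=[CH2:2].Fc1cccc(C[CH:6]=[O:4])c1>>Fc1cccc(C[C@H:6]2[CH2:8][CH:9]=[C:7](Cl)[CH2:2][O:4]2)c1`? At the saddle point the reacting atoms form a ring of six atoms, C2, C7, C9, C8, C6 and O4, and the shape of that transition state is endo. The step drawn here, read from left to right, is a hetero-Diels-Alder reaction of a diene with a heterodienophile.

What has to be known before any energy can mean something? The drawing comes into it straight away. C2 and C8 are the two methylene ends of `[CH2:8]=[CH:9][C:7](=[CH2:2])Cl`, with the chlorine on C7, and C6 and O4 are the carbon and the oxygen of the carbonyl group of `[O:4]=[CH:6]Cc1cccc(F)c1`. Two bonds form: C8-C6 is one new bond and C2-O4 is the other. C6-O4 drops to a single bond, as do C8-C9 and C7-C2, and C9-C7 rises to a double bond. The chlorine stays on C7 in `Fc1cccc(C[C@H]2CC=C(Cl)CO2)c1`.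

Where do the structures come from? The saddle point and the minima on both sides were optimised at B3LYP-D3(BJ)/def2-SVP, in the gas phase, and each further level here is a single point on those structures. Unless something else is named, barriers are counted from the separated molecules and given in electronic energy, in the gas phase, at B3LYP-D3(BJ)/def2-SVP.

How high is the saddle point, and what separates the two sides? The calculation finds a 17.7 kcal/mol barrier in electronic energy above the separated molecules at B3LYP-D3(BJ)/def2-SVP in the gas phase. Between the two sides stands a reaction energy of -28.7 kcal/mol in electronic energy between the separate, relaxed molecules of the two sides at B3LYP-D3(BJ)/def2-SVP in the gas phase.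

Can a sceptic trust that barrier under another basis set on the same functional? The next level has a 17.2 kcal/mol barrier in electronic energy above the separated molecules at B3LYP-D3(BJ)/6-31G(d)//B3LYP-D3(BJ)/def2-SVP in the gas phase. For the two sides it gives a reaction energy of -29.3 kcal/mol in electronic energy between the separate, relaxed molecules of the two sides at B3LYP-D3(BJ)/6-31G(d)//B3LYP-D3(BJ)/def2-SVP in the gas phase. Set against B3LYP-D3(BJ)/def2-SVP, B3LYP-D3(BJ)/6-31G(d)//B3LYP-D3(BJ)/def2-SVP moves the barrier, counted from the separated molecules, by 0.5 kcal/mol: the two values count as about the same; both barriers are in electronic energy in the gas phase.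

What does a third basis set give? Here the step has a 22.9 kcal/mol barrier in electronic energy above the separated molecules at B3LYP-D3(BJ)/def2-TZVP//B3LYP-D3(BJ)/def2-SVP in the gas phase. Its two sides stand at a reaction energy of -22.1 kcal/mol in electronic energy between the separate, relaxed molecules of the two sides at B3LYP-D3(BJ)/def2-TZVP//B3LYP-D3(BJ)/def2-SVP in the gas phase. Set against B3LYP-D3(BJ)/def2-SVP, B3LYP-D3(BJ)/def2-TZVP//B3LYP-D3(BJ)/def2-SVP raises the barrier, counted from the separated molecules, by 5.2 kcal/mol; both barriers are in electronic energy in the gas phase.

And what if the basis set stays and the functional is exchanged? This last level yields a 20.5 kcal/mol barrier in electronic energy above the separated molecules at PBE0-D3(BJ)/def2-TZVP//B3LYP-D3(BJ)/def2-SVP in the gas phase. The two sides come out at a reaction energy of -32.5 kcal/mol in electronic energy between the separate, relaxed molecules of the two sides at PBE0-D3(BJ)/def2-TZVP//B3LYP-D3(BJ)/def2-SVP in the gas phase. Set against B3LYP-D3(BJ)/def2-SVP, PBE0-D3(BJ)/def2-TZVP//B3LYP-D3(BJ)/def2-SVP raises the barrier, counted from the separated molecules, by 2.8 kcal/mol; both barriers are in electronic energy in the gas phase.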